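`COC(=O)[CH2:3][CH2:9][S@:5](C)=[O:7]`

Take H3-O7, H3-C3, C9-S5 and C3-C9: what has to happen to each of these in `COC(=O)[CH2:3][CH2:9][S@:5](C)=[O:7]>>COC(=O)[CH:3]=[CH2:9].C[S:5][OH:7]`? As drawn, from left to right, this step is a sulfoxide syn elimination.

Start with the one molecule on the left, `COC(=O)[CH2:3][CH2:9][S@:5](C)=[O:7]`. What do you see? A chain of two carbons, C3 and C9, with a functional group at each end. What sits on C3? The ester group, a methyl ester attached through its carbonyl carbon, along with H3 and one further hydrogen. And on C9? Two hydrogens and the sulfur S5. That sulfur carries a methyl group and the oxygen O7, drawn with a double bond, and it is drawn as a stereocentre with a defined configuration. No formal charge appears anywhere in the drawing.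

Now read along the reactant from one reacting atom to the next: H3, C3, C9, S5, O7. You will notice that H3 and O7 stand at the two ends of that chain. Which bonds change? H3-O7 forms, joining those two ends. H3-C3 breaks, and C9-S5 breaks as well. That makes two bonds lost and one new bond. C3-C9 rises to a double bond, and S5-O7 drops to a single bond. The ester group and the methyl group on S5 are spectators, and neither is touched.

What do you have on the right? Two molecules from one. In `[CH2:9]=[CH:3]C(=O)OC`, methyl acrylate, C3 and C9 now share a double bond, and C9 is a methylene end. In `C[S:5][OH:7]`, methanesulfenic acid, O7 now bears the former H3, and S5 holds its methyl group and O7.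

On geometries from B3LYP-D3(BJ)/def2-SVP throughout: electronic energies in the gas phase, with barriers from the reactant at its lowest located minimum. At B3LYP/def2-SVP this step's barrier is 16.3 kcal/mol, at B3LYP-D3(BJ)/def2-SVP 16.1 kcal/mol: a move by -0.2 kcal/mol. The 35 steps of its class computed alike show +0.7 kcal/mol in the median for that change, eight of ten between -0.3 kcal/mol and +1.2 kcal/mol: this step lies inside that span. For a next step of this class computed alike: add the class's median to the barrier at B3LYP/def2-SVP and allow for 1.0 kcal/mol: in eight of ten or more of these steps the sum lay that near the barrier at B3LYP-D3(BJ)/def2-SVP. On this step itself 16.3 kcal/mol with the median added gives 17.0 kcal/mol, 0.9 kcal/mol from the 16.1 kcal/mol at B3LYP-D3(BJ)/def2-SVP: within that allowance; without the median added the miss is 0.2 kcal/mol; this step is one of the 35 steps counted. The def2-SVP basis is too small for the bonds of oxidised sulfur. On the same geometries the more reliable ωB97M-V/def2-TZVP gives this step a barrier of 25.3 kcal/mol.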